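`[Pd+:6](<-[OH:1][B-:2](O)(O)[c:3]1ccc(F)cc1)(<-[P:4](c1ccccc1)(c1ccccc1)c1ccccc1)[c:5]1ccc(cc1)-c1nnn(n1)/C=C/C(OCC)=O`

One aryl group, the fluorophenyl, sits on B2 through C3, with fluorine para to C3. The other, a phenylene, sits on Pd6 through C5 and carries a tetrazole ring, and an ethyl acrylate chain hangs from a nitrogen of that ring. Here is the step. `[Pd+:6](<-[OH:1][B-:2](O)(O)[c:3]1ccc(F)cc1)(<-[P:4](c1ccccc1)(c1ccccc1)c1ccccc1)[c:5]1ccc(cc1)-c1nnn(n1)/C=C/C(OCC)=O>>[Pd:6]([c:5]1ccc(-c2nnn(n2)/C=C/C(OCC)=O)cc1)([c:3]1ccc(cc1)F)(<-[OH:1][B:2](O)O)<-[P:4](c1ccccc1)(c1ccccc1)c1ccccc1` What happens here is an aryl transfer from boron to palladium (a transmetalation). I list what palladium holds. Pd6 has O1 and C5. Pd6 carries triphenylphosphine through P4. Now boron. B2 holds O1, C3 and a pair of hydroxyl groups. The drawing leaves it out, but C3 bridges B2 and Pd6 from the start. I count a ring of Pd6, O1, B2 and C3, four atoms around. The coordinates and energies rest on a neural network potential named OrbMol v2.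

The forecaster, seeing only the drawing, took palladium as cationic and square planar, with the electron-rich boronate held through O1 opposite the strongly donating aryl at C5 and with P4 opposite the incoming C3. Much of the organizational cost looked already paid to the forecaster, as the ring stood preformed and only electron density had to shift from the C3-B2 bond onto the metal. The fluorine seemed to do little to the nucleophilicity of the ipso carbon, and the remote tetrazolyl acrylate promised a little help by making palladium slightly more electrophilic. Ring strain and the strong donor P4 still kept the barrier from vanishing, so the forecaster committed to a low value. The product looked strongly favoured, because charge separation within the boronate collapsed, boron became a neutral acid, and a firm sigma bond from palladium to aryl formed. A weakly held boric acid opposite C5 and the two aryls side by side were the price, yet the forecaster still placed the end far downhill. At the saddle point the forecaster pictured Pd6-C3 almost bonded, held a little long by P4 opposite, and C3-B2 only moderately stretched, as suits an early, exothermic step.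

Now the calculation. I take the reacting bonds first. The bond Pd6-C3 is completed, and C3-B2 is lost. Before the step Pd6-C3 is 2.31 Å, at the transition state 2.12 Å, after the step 2.04 Å. For the forming bond at the transition state the forecast came to 2.22 Å, 0.10 Å too long. Before the step C3-B2 is 1.65 Å, at the saddle point 2.02 Å. The forecast of 1.86 Å for the breaking bond at the saddle point came out 0.16 Å too short. Next, the geometry at palladium. At the transition state the four atoms on Pd6 pair off, C3 across from P4 and O1 across from C5. The angle P4-Pd6-C3 is 178° at the saddle and 175° after the step. Pd6-C5 is 1.97 Å at all three points. Pd6-P4 passes from 2.25 Å before the step to 2.30 Å in the transition structure and to 2.37 Å after the step. Then I look at boron. O1 stays on both Pd6 and B2 throughout the drawing. B2-O1 is 1.56 Å before the step, 1.48 Å at the saddle and 1.40 Å after the step. Before the step the sum of the three oxygen-boron-oxygen angles at B2 is 329°, at the saddle point 344°, after the step 360°. The potential imitates ωB97M-V/def2-TZVPD. Now the energies. The measure is gas-phase electronic energy, from the starting form, where nothing else is named. The step climbs a barrier of 10.8 kcal/mol in electronic energy. The path was followed from a single initial conformer. I set 10.5 kcal/mol as the free energy of activation at 298 K (Grimme's treatment of low modes) beside it. The forecast of 10.0 kcal/mol for the barrier in electronic energy came out 0.8 kcal/mol too low. On to the end of the step. Counted from the start, the final form is 6.6 kcal/mol lower in electronic energy. The forecast of -18.0 kcal/mol for the end minus the start in electronic energy proved 11.4 kcal/mol too low. I also note 17.4 kcal/mol in electronic energy for the reverse step. The free energy of the step at 298 K comes to -7.5 kcal/mol. The earlier and later steps of the cycle were left out.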